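In the reaction `CCOC(=O)[C@@H:1]1C[CH:3]=[CH:2][CH:7]=[CH:9]1>>CCOC(=O)[C:1]1=[CH:9][CH:7]=[CH:2][CH2:3]C1`, an ester group and the hydrogen H1 both sit on C1, and a ring double bond begins at the next ring atom, C9. As drawn, from left to right, this step is a [1,5]-sigmatropic hydrogen shift. The reactant `CCOC(=O)[C@H:1]1[CH:9]=[CH:7][CH:2]=[CH:3]C1` is a six-membered carbocycle built from C1, C9, C7, C2, C3 and one unlabelled methylene carbon. C1 has four single bonds: to the carbonyl carbon of the ethyl ester, to H1, to C9 and to the methylene carbon. These four different partners make C1 the stereocentre of the molecule. The ring holds two double bonds, one between C7 and C9 and one between C2 and C3. The single bond C7-C2 links them, so C3, C2, C7 and C9 form a conjugated diene. Each of these four carbons bears one hydrogen. C9 is the end of the diene bonded to C1, and C3 is the end bonded to the methylene carbon, which in turn links C3 to C1. The methylene carbon and the ester group keep all their bonds. Two changes concern H1: H1-C1 breaks and H1-C3 forms. The other four lie along the carbon chain from C1 to C3. C1-C9 rises to a double bond and C9-C7 drops to a single bond; C7-C2 rises to a double bond and C2-C3 drops to a single bond. In the product `CCOC(=O)[C:1]1=[CH:9][CH:7]=[CH:2][CH2:3]C1`, the ring carries a new conjugated diene that runs C1, C9, C7, C2. C1 is now a doubly bonded ring carbon bearing the ester group, and C3 is a methylene carbon bearing the former H1 and its original hydrogen, next to the unlabelled methylene carbon. In this class one molecule passes through the saddle point; level, geometries and harmonic frequencies: B3LYP-D3(BJ)/def2-SVP, gas phase; both barriers count from the reactant at its lowest located minimum. Zero-point energy is what a molecule's vibrations keep at absolute zero; a barrier takes in its change from starting point to saddle point. 38.7 kcal/mol in electronic energy, 35.4 kcal/mol with zero-point energy: a correction of -3.3 kcal/mol. 610 reactions counted for the class: a median correction of -3.0 kcal/mol, four in five between -3.5 kcal/mol and -2.4 kcal/mol. What to try on a further reaction of the class: take off 3.0 kcal/mol, allow a margin of 0.6 kcal/mol; at least four cases in five stayed inside that. What the median correction gives here, 35.7 kcal/mol, misses the computed 35.4 kcal/mol by 0.3 kcal/mol: inside the margin.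

How often such an estimate holds was counted on some computed cases of the class; for further cases it may hold less often.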